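In `C[C:1](=[O:9])[C:5](C(F)F)=[C:4]=[O:7].C[C:3]#[CH:6]>>C[c:1]1[o:9][c:3](C)[cH:6][c:4](=[O:7])[c:5]1C(F)F`, the alpha-oxoketene bears a methyl group on C1 and a difluoromethyl group on C5, and the alkyne bears a methyl group on C3 and a hydrogen on C6. The step drawn here, read from left to right, is a [4+2] cycloaddition of an alpha-oxoketene with an alkyne to a 4H-pyran-4-one.

In the alpha-oxoketene `C[C:1](=[O:9])[C:5](C(F)F)=[C:4]=[O:7]`, C5 stands between two carbons that each carry an oxygen. C1 is a ketone carbon, doubly bonded to O9 and singly bonded to C5 and to its methyl group. C5 is doubly bonded to C4, and C4 is doubly bonded to O7, so C5, C4 and O7 make up the cumulated ketene unit. The chain O9, C1, C5, C4 thus has an oxygen at one end and a carbon at the other. The alkyne `C[C:3]#[CH:6]` offers C3 and C6, joined by a triple bond; C3 is its internal carbon and C6 its terminal carbon.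

Two bonds form between the molecules. O9-C3 forms, joining the ketone oxygen to the methyl-bearing alkyne carbon, and C4-C6 forms, joining the ketene carbon to the hydrogen-bearing alkyne carbon. Within the chain, O9-C1 drops to a single bond, C5-C4 drops to a single bond, and C1-C5 rises to a double bond. In the former alkyne unit, C3-C6 drops from a triple bond to a double bond.

The product `C[c:3]1[cH:6][c:4](=[O:7])[c:5](C(F)F)[c:1](C)[o:9]1` contains a new six-membered ring of one oxygen and five carbons. O9 now links C1 and C3 as the ring oxygen, and C4 now bears O7 as a ring ketone.

In this class two molecules meet at the saddle point; level, geometries and harmonic frequencies: B3LYP-D3(BJ)/def2-SVP, gas phase; both barriers count from the separated molecules. Vibrations keep half a quantum each even at absolute zero: the zero-point energy; its change on the way to the saddle point goes into the barrier. This reaction's barrier: 11.5 kcal/mol in electronic energy, 12.5 kcal/mol with zero-point energy; the correction is +1.0 kcal/mol. In the 239 reactions counted for this class the median correction is +1.0 kcal/mol, four in five from +0.7 kcal/mol to +1.3 kcal/mol. What to try on a further reaction of the class: add 1.0 kcal/mol, allow a margin of 0.3 kcal/mol; at least four cases in five stayed inside that. 11.5 kcal/mol plus 1.0 kcal/mol makes 12.5 kcal/mol; computed: 12.5 kcal/mol; the gap, 0.0 kcal/mol, lies inside the margin.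

How often such an estimate holds was counted on some computed cases of the class; for further cases it may hold less often.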